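What sits on the reacting atoms? In `Fc1ccc([N:2]=[N+:7]=[N-:3])cc1` the fluorophenyl ring is bonded to N2, at one end of the azide chain. N7 stands in the middle of that chain, and N3 at the other end carries no group at all. In `CCOC[C:6]#[CH:4]` the ethoxymethyl group is bonded to C6, one end of the triple bond. The other end of that bond, C4, carries a hydrogen.

Which ends can meet? Two pairings exist, and each closes a ring. One pairing is `Fc1ccc([N:2]=[N+:7]=[N-:3])cc1.CCOC[C:6]#[CH:4]>>CCOC[c:6]1[n:2](-c2ccc(F)cc2)[n:7][n:3][cH:4]1`, the substituted carbon at substituted nitrogen path, in which N2-C6 and N3-C4 form. The other pairing is `Fc1ccc([N:2]=[N+:7]=[N-:3])cc1.CCOC[C:6]#[CH:4]>>CCOC[c:6]1[n:3][n:7][n:2](-c2ccc(F)cc2)[cH:4]1`, the substituted carbon at terminal nitrogen path, in which N2-C4 and N3-C6 form. Each product is a five-membered ring of three nitrogens and two carbons. In `CCOCc1cnnn1-c1ccc(F)cc1` the ethoxymethyl group and the fluorophenyl ring stand on neighbouring ring atoms. In `CCOCc1cn(-c2ccc(F)cc2)nn1` a ring carbon bearing a hydrogen lies between those two groups.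

What would one expect from these drawings alone? The forecaster judged that the electronic difference between the paths would be small. The forecaster reasoned that the two groups would have to approach each other on the substituted carbon at substituted nitrogen path and that this approach would cost energy. The forecaster argued that the rival path would involve no such approach. The forecaster expected that the substituted carbon at terminal nitrogen path would have the lower barrier. The setting, unless another is named: electronic energy, ωB97M-V/def2-TZVP//B3LYP-D3(BJ)/def2-SVP, the gas phase, with a barrier measured from the separated molecules. The blind forecast that the substituted carbon at terminal nitrogen path would have the lower barrier does not hold: the barrier in electronic energy above the separated molecules at ωB97M-V/def2-TZVP//B3LYP-D3(BJ)/def2-SVP in the gas phase on the substituted carbon at substituted nitrogen path, 19.2 kcal/mol, and that on the substituted carbon at terminal nitrogen path, 18.7 kcal/mol, are about the same.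

How far have the new bonds come at each transition state? By bond order is meant the Wiberg bond order in the IAO basis, at B3LYP-D3(BJ)/def2-SVP. N2-C6 has covered 20% of the way to its product bond order at the transition state of the substituted carbon at substituted nitrogen path, and N3-C4 has covered 26% of the way to its product bond order. On average the two forming bonds stand at 23% of their change in bond order. The rival pairing comes next. N2-C4 has covered 22% of the way to its product bond order at the transition state of the substituted carbon at terminal nitrogen path, and N3-C6 has covered 23% of the way to its product bond order. On average the two forming bonds stand at 22% of their change in bond order. Setting the two new bonds of this pairing side by side, at the transition state of the substituted carbon at terminal nitrogen path, N3-C6 and N2-C4 are about equally far along. As for where the saddle points stand along the reaction, the transition state is early in both paths.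

How do the two barriers stand against each other? The barrier in electronic energy above the separated molecules at ωB97M-V/def2-TZVP//B3LYP-D3(BJ)/def2-SVP in the gas phase of the substituted carbon at terminal nitrogen path and that of the substituted carbon at substituted nitrogen path lie 0.5 kcal/mol apart, which counts as about the same. The substituted carbon at terminal nitrogen path and the substituted carbon at substituted nitrogen path lie too close to name a winner.

What can be said of the two transition states when they are compared directly? Two measures serve here. The mean progress of the new bonds comes to this: the mean share of their change in bond order that the two forming bonds have made at the transition state of the substituted carbon at substituted nitrogen path, 23%, and that at the transition state of the substituted carbon at terminal nitrogen path, 22%, are about the same. The balance between the two new bonds of each pairing is the second measure, and the synchronicity at the transition state of the substituted carbon at substituted nitrogen path, 0.86, is smaller than that at the transition state of the substituted carbon at terminal nitrogen path, 0.97.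

What lies at the end of each path? Both paths close the same kind of ring, with the two groups placed differently on it. The reaction energy in electronic energy between the separate, relaxed molecules of the two sides at ωB97M-V/def2-TZVP//B3LYP-D3(BJ)/def2-SVP in the gas phase on the substituted carbon at substituted nitrogen path, -74.3 kcal/mol, and that on the substituted carbon at terminal nitrogen path, -73.4 kcal/mol, are about the same.

And the barriers from the method that gave the geometries? The barrier in electronic energy above the separated molecules at B3LYP-D3(BJ)/def2-SVP in the gas phase on the substituted carbon at substituted nitrogen path, 12.0 kcal/mol, and that on the substituted carbon at terminal nitrogen path, 12.9 kcal/mol, are about the same.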